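Two bonds have to be made and two broken in `C[CH2:2][CH2:6][OH:3].CC(C)[CH:5]=[O:8]>>[O:3]=[CH2:6].CC(C)[CH:5]([OH:8])[CH2:2]C`: C5-C2 and O8-H3 form, C6-C2 and O3-H3 break. Before trusting any account of this step, a careful reader wants the atoms placed. In `C[CH2:2][CH2:6][OH:3]`, C6 carries the oxygen O3, O3 carries H3, and C2 is the methylene carbon next to C6, with the terminal methyl group on it. In `CC(C)[CH:5]=[O:8]`, C5 is the carbonyl carbon, double-bonded to O8 and joined to the carbon with the two methyl groups. The drawn structures therefore ask for two transfers: C2 with its methyl group passes from C6 to C5, and H3 passes from O3 to O8. C6-O3 rises to a double bond, which leaves `[CH2:6]=[O:3]`, and C5-O8 drops to a single bond, which leaves `C[CH2:2][CH:5]([OH:8])C(C)C`. The reacting atoms C5, C2, C6, O3, H3 and O8 form a ring of six atoms at the transition state.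

Three things are open, and none can be read off the drawing. Where on the path does the transition state lie? How high is it? Do the bonds change together or one after the other?

Answering these needs two conventions stated plainly. For the bonds, bond orders are Wiberg bond orders in the IAO basis. For the heights, energies are given in electronic energy at B3LYP-D3(BJ)/def2-SVP in the gas phase, unless something else is named, and a barrier is counted from the complex of the two partners.

A claim about these bonds has to rest on a length and a bond order at a stated place on the path. Take the four bonds that form and break: at 1% of the stretch of the path in which the bonds change the electronic energy at B3LYP-D3(BJ)/def2-SVP in the gas phase is 21.1 kcal/mol above the complex of the two partners, with C5-C2 at 2.61 Å (bond order 0.03), O8-H3 at 1.61 Å (0.12), C6-C2 at 1.60 Å (0.97), O3-H3 at 0.98 Å (0.76).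

The next thing to look for is the top of the climb. Where does it lie? The transition state comes at 49% of the stretch of the path in which the bonds change, and judged by how far the bond changes have come, the transition state is central. How high is it, and what does a second level of theory make of that height? The calculation gives a 71.0 kcal/mol barrier in electronic energy above the complex of the two partners at B3LYP-D3(BJ)/def2-SVP in the gas phase. Beside it stands a 76.5 kcal/mol barrier in electronic energy above the complex of the two partners at ωB97M-V/def2-TZVP//B3LYP-D3(BJ)/def2-SVP in the gas phase.

A single position on the path leaves the timing of the four bonds open, and a sceptic wants that settled bond by bond. Do they change together or one after the other? Along the path the bonds change in one stage. At what point does each one reach the middle of its change? For the two bonds that form, C5-C2 reaches half of its change at 53% of the stretch of the path in which the bonds change, and O8-H3 reaches half of its change at 46% of that stretch. For the two that break, C6-C2 reaches half of its change at 47% of that stretch, and O3-H3 reaches half of its change at 46% of that stretch. And how do the bonds stand against one another at the top? At the transition state, C5-C2 is less advanced than O8-H3, and at the transition state, C5-C2 is less advanced than O3-H3. Among the remaining comparisons, at the transition state, O3-H3 and O8-H3 are about equally far along, and at the transition state, O3-H3 and C6-C2 are about equally far along.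

Beyond the top of the climb, the same lengths and bond orders are what to read: at 75% of the stretch of the path in which the bonds change the electronic energy at B3LYP-D3(BJ)/def2-SVP in the gas phase is 52.5 kcal/mol above the complex of the two partners, with C5-C2 at 1.94 Å (bond order 0.82), O8-H3 at 0.98 Å (0.73), C6-C2 at 2.39 Å (0.08), O3-H3 at 1.56 Å (0.13). The point at 75% of that stretch is not the path's end: its energy stands 43.3 kcal/mol above the minimum at the product end of the path. The reaction has a 9.2 kcal/mol reaction energy in electronic energy between the minima at the two ends of the path at B3LYP-D3(BJ)/def2-SVP in the gas phase.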